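Notes on one step. Two bonds have to be made in `C1C[N+:5]([O-:3])=[CH:1]C1.COC[C:2]#[N:8]>>COC[C:2]1=[N:8][C@H:1]2CCC[N:5]2[O:3]1`: C1-N8 and O3-C2. No pair of atoms loses its bond outright, but two drawn bonds change. C1-N5 drops to a single bond, and N8-C2, a triple bond on the left, ends as a double bond. O3-N5 is drawn single on both sides, so the drawing alone says nothing about it.

As drawn, from left to right, this step is a 1,3-dipolar cycloaddition of a nitrone to a nitrile.

Partner A is `[O-:3][N+:5]1=[CH:1]CCC1`, which bears C1, O3 and N5, and partner B is `COC[C:2]#[N:8]`, which bears C2 and N8. Now the atoms themselves. C1 is a ring carbon, double-bonded to N5. N5 holds O3 and a formal plus charge, and O3 holds the formal minus charge. C2 is the nitrile carbon with a methoxymethyl group on it, and N8 is the terminal nitrogen. The product keeps the five-membered ring of partner A and adds a second five-membered ring fused to it.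

Open questions for me: how far has each new bond come at the saddle point, and is one of them further on than the other? Where on the path does that point lie? Which partner gives electrons? What does the bending cost, and how high is the barrier?

Geometry comes first. The optimised saddle point has C1-N8 at 2.04 Å and O3-C2 at 1.85 Å at the transition state, on the way to C1-N8 measuring 1.45 Å at the product end of the path and O3-C2 measuring 1.35 Å.

By bond order is meant the Wiberg bond order in the IAO basis, by charge the IAO charge, at B3LYP-D3(BJ)/def2-SVP. In these terms the saddle point carries a C1-N8 bond order of 0.39 at the transition state and an O3-C2 bond order of 0.45. As for progress, C1-N8 has covered 39% of the way to its product bond order, and O3-C2 has covered 42% of the way to its product bond order. At the transition state, O3-C2 and C1-N8 are about equally far along, with a synchronicity of 0.96 at the transition state. Along the whole route, the path runs in one stage, and the saddle point is central.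

What about the three bonds that were there from the start? Here the structure has a C1-N5 bond order of 1.36 at the transition state, an N8-C2 bond order of 2.39 and an O3-N5 bond order of 1.12.

Next, the direction of electron flow. In the calculation, partner A has given up 0.11 e of charge at the transition state, and partner B has taken up 0.11 e of charge at the transition state. The frontier orbitals come next: the gap from the HOMO of partner B to the LUMO of partner A at B3LYP-D3(BJ)/def2-SVP, 7.6 eV, is larger than the gap from the HOMO of partner A to the LUMO of partner B at B3LYP-D3(BJ)/def2-SVP, 5.9 eV. Atom by atom, N8 carries -0.26 e on N8 at the reactant end of the path and -0.36 e on N8 at the transition state.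

On to energies. Energies are given in free energy (low modes after Grimme, 1 atm) at ωB97M-V/def2-TZVP//B3LYP-D3(BJ)/def2-SVP in the gas phase, unless something else is named, and a barrier is counted from the complex of the two partners.

What does it take to bend each partner into shape? Here the electronic distortion energy of partner A at B3LYP-D3(BJ)/def2-SVP in the gas phase, 22.1 kcal/mol, is larger than that of partner B, 8.8 kcal/mol. Opposite that cost stands an electronic interaction energy of -24.3 kcal/mol between the two distorted partners at the transition state at B3LYP-D3(BJ)/def2-SVP in the gas phase.

So how high is the climb? The calculation gives a barrier in free energy (low modes after Grimme, 1 atm) above the complex of the two partners at ωB97M-V/def2-TZVP//B3LYP-D3(BJ)/def2-SVP in the gas phase that comes to 21.2 kcal/mol.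

And where does the step end? Computed for the whole step, there is a reaction energy in free energy (low modes after Grimme, 1 atm) between the minima at the two ends of the path at ωB97M-V/def2-TZVP//B3LYP-D3(BJ)/def2-SVP in the gas phase that comes to -14.4 kcal/mol.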